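Problem. For the reaction `C=N[N:2](C)[C:1](N)=O.[O:4]=[NH:5]>>C=N[N:2](C)[NH:5][O:4][C:1](N)=O`, how high is the barrier, and which of the two forming bonds, N2-N5 or C1-O4, has come further at the transition state? On the convention in which the answer is wanted: what follows is electronic energy at B3LYP-D3/TZVP in the gas phase wherever nothing else is named, with each barrier counted from the separate reactants, each as the data set optimised it on its own. The energies are the RGD1 data set's own, at B3LYP-D3/TZVP; the set assigned the saddle point to this reaction with a trained classifier and reports no path followed from it at a DFT level; bond orders and charges are ours, at B3LYP-D3(BJ)/def2-SVP on the data set's geometries.

Solution. Begin with the drawn structures. The reactant `C=N[N:2](C)[C:1](N)=O` holds a nitrogen, N2, that bears a methyl group, a nitrogen of a methylene-imine unit and the carbonyl carbon C1. C1 in turn bears an amino group and the carbonyl oxygen. The partner `[NH:5]=[O:4]` consists of O4 and N5 joined by a double bond, with one hydrogen on N5. In the product `C=N[N:2](C)[NH:5][O:4][C:1](N)=O` these two atoms stand between N2 and C1. Two new bonds are needed, N2-N5 forms and C1-O4 forms, and one old bond, N2-C1, breaks. As drawn, N5-O4 drops to a single bond. The four reacting atoms N2, C1, O4 and N5 make a ring of four at the transition state, and there is one molecule on the product side.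

How high is the barrier? The forecaster reasoned that a four-membered arrangement of this kind should be poorly aligned for bonding. It thought that the oxygen of the small partner would attack the carbonyl carbon only weakly. It reasoned that N2 would give little electron density to N5, since it pictured N2 as already tied up with the carbonyl group. The forecaster judged the bond to be broken a strong one with partial double character, and it expected no compensating gain elsewhere. From all this the forecaster concluded that the climb should be steep. The calculation gives a barrier of 42.1 kcal/mol in electronic energy at B3LYP-D3/TZVP in the gas phase (above the separate reactants, each as the data set optimised it on its own). Against that value, the blind forecast of 44.0 kcal/mol for the barrier in electronic energy at B3LYP-D3/TZVP in the gas phase (above the separate reactants, each as the data set optimised it on its own) came out 1.9 kcal/mol too high, which counts as a hit. For the two sides the calculation gives a reaction energy of -13.0 kcal/mol in electronic energy at B3LYP-D3/TZVP in the gas phase (between the molecules of the two sides, each as the data set optimised it on its own). For the way back it gives a 55.0 kcal/mol reverse barrier in electronic energy at B3LYP-D3/TZVP in the gas phase (above the product as the data set optimised it on its own).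

What does the ring look like at the saddle point? The forecaster expected the breaking bond to be stretched but still held, because it thought that C1 would need some bonding to O4 before N2 could leave. For the new carbon-oxygen contact the forecaster expected a tight arrangement, with a distance between that of a normal single bond and that of a mere contact. The calculated geometry has N2-N5 at 1.56 Å and C1-O4 at 2.13 Å and N2-C1 at 1.68 Å at the transition state. On the forming bond to oxygen, the forecast of 1.95 Å for C1-O4 came out 0.18 Å too short. On the breaking bond, the forecast of 1.75 Å for N2-C1 came out 0.07 Å too long, which counts as a hit.

How far has each bond come? A word on terms: by bond order is meant the Wiberg bond order in the IAO basis, by charge the IAO charge, at B3LYP-D3(BJ)/def2-SVP on the data set's geometries. The calculation gives N2-N5 with a bond order of 0.82 at the transition state and C1-O4 with a bond order of 0.22. The breaking bond appears as N2-C1 with a bond order of 0.64, and the bond inside the small partner as N5-O4 with a bond order of 1.14. As shares of the change between reactant and product, N2-N5 has made 73% of its change in bond order, and C1-O4 has made 22% of its change in bond order. For the bond that breaks, N2-C1 has made 35% of its change in bond order. Over the whole ring, the three forming and breaking bonds have made 43% of their change in bond order on average, and the saddle point is central. The charges in the ring are a charge of 0.53 e on C1 at the transition state and a charge of -0.60 e on O4. On the question that was set, at the transition state, N2-N5 is further along than C1-O4.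

Answer: a barrier of 42.1 kcal/mol in electronic energy at B3LYP-D3/TZVP in the gas phase (above the separate reactants, each as the data set optimised it on its own); N2-N5 further along than C1-O4 at the transition state.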